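What has to be made and broken when `COC[C@@H:2]([C:5](C)=[O:9])[Si:4](C)(C)C>>COC/[CH:2]=[C:5](/C)[O:9][Si:4](C)(C)C` runs from left to right?

Si4-O9 has to be made and Si4-C2 has to be broken, and those are the only two bonds that appear or vanish. As drawn, from left to right, this step is a 1,3-shift of a silyl group from carbon to oxygen.

Let us read the reactant slowly. It is an open-chain ketone: C5 is the carbonyl carbon, double-bonded to O9, and it also bears a methyl group. Its remaining neighbour is C2, the carbon next to the carbonyl group. C2 carries four different things: a hydrogen, C5, the silicon Si4, and a methoxymethyl group attached through its methylene end. C2 is therefore a stereocentre, drawn with one definite configuration. Si4 carries three methyl groups besides C2, so the group that changes its place is a trimethylsilyl group.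

Read along the chain, the reacting atoms run Si4, C2, C5, O9. Silicon and oxygen stand at the two ends of that chain, with C2 and C5 between them, and neither molecule contains a ring. In the reactant, O9 is bonded to C5 alone.

Two further bonds change in the same step: C2-C5 rises to a double bond, and C5-O9 drops to a single bond. The product is a silyl enol ether, and C2 has lost its stereocentre. C2 now bears its hydrogen and the methoxymethyl group, and it is double-bonded to C5. C5 keeps its methyl group, and O9 now links C5 to the trimethylsilyl group.

Electronic energies in the gas phase, barriers from the reactant at its lowest located minimum; both levels on geometries from B3LYP-D3(BJ)/def2-SVP. -2.4 kcal/mol: by so much this step's barrier moves from B3LYP-D3(BJ)/def2-SVP, 37.0 kcal/mol, to B3LYP-D3(BJ)/def2-TZVP, 34.6 kcal/mol. The 83 steps of its class computed alike show -1.6 kcal/mol in the median for that change, eight of ten between -2.1 kcal/mol and -1.2 kcal/mol: this step lies under the lower end of that span. The barrier at B3LYP-D3(BJ)/def2-SVP with the class's median added came within 0.5 kcal/mol of the barrier at B3LYP-D3(BJ)/def2-TZVP in eight of ten or more of these steps: allow for as much on a next step of the class. For this step the sum did not come within the allowance: 35.4 kcal/mol, 0.8 kcal/mol from its barrier at B3LYP-D3(BJ)/def2-TZVP; without the median added the miss is 2.4 kcal/mol; this step is one of the 83 steps counted.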